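`Brc1ccc([C:8]#[C:1][CH2:9][B:6]2OCCO2)cc1.[CH2:5]=[O:2]`

As drawn, a para-bromophenyl group sits on C8, at one end of a carbon-carbon triple bond, and a methylene carbon, C9, sits on C1 at the other end, with the boron atom B6 attached to that methylene carbon. The step as drawn is `Brc1ccc([C:8]#[C:1][CH2:9][B:6]2OCCO2)cc1.[CH2:5]=[O:2]>>Brc1ccc([C:8](=[C:1]=[CH2:9])[CH2:5][O:2][B:6]2OCCO2)cc1`. As drawn, from left to right, this step is a propargylboration of an aldehyde, in which the far end of the triple bond takes the carbonyl carbon over a ring of six.

The left side holds two molecules. One is an alkyne that carries a boronate ester on its methylene carbon, so B6 has C9 and two oxygen atoms as its neighbours. The cyclic ester has five ring members: boron, two oxygen atoms and two carbon atoms. The other molecule is formaldehyde, whose carbon C5 bears two hydrogens and is doubly bonded to the oxygen O2. No atom on either side carries a formal charge.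

The right side holds a single molecule, an allene in which C1 is the central carbon, doubly bonded to both C8 and C9. C9 is now a terminal methylene carbon, and C8 bears the aryl group and C5. C5 is a methylene carbon linking C8 to O2, and O2 is bonded to B6, which has three oxygen neighbours.

Two bonds are new on the product side, C8-C5 and B6-O2, and one is gone, C9-B6. B6 passes from C9 to O2. C1-C9 rises to a double bond, and O2-C5 drops to a single bond. C8-C1, drawn triple on the left, is drawn double on the right.

The geometries come from B3LYP-D3(BJ)/def2-SVP and stay the same at both levels; the energies are electronic, in the gas phase; by reaction energy is meant the difference between the separate, relaxed molecules of the two sides. This step's reaction energy reads -48.5 kcal/mol at B3LYP-D3(BJ)/def2-SVP and -45.4 kcal/mol at ωB97M-V/def2-TZVP: a shift of +3.1 kcal/mol. Within the class, over 48 counted steps, the median shift is +3.6 kcal/mol and eight of ten fall between +2.8 kcal/mol and +4.7 kcal/mol; this step, not one of those counted, lies inside that span. With a further step of this class in hand, add 3.6 kcal/mol to the value at B3LYP-D3(BJ)/def2-SVP, and the result estimates that step's reaction energy at ωB97M-V/def2-TZVP, allowing 1.1 kcal/mol, that span's farthest reach from its median; the margin tells how well the one level can stand in for the other in this class, not how accurate either is. This step by the rule: -48.5 kcal/mol plus 3.6 kcal/mol comes to -44.9 kcal/mol, where ωB97M-V/def2-TZVP gives -45.4 kcal/mol, a gap of 0.5 kcal/mol, inside the margin; without the median shift the two values lie 3.1 kcal/mol apart.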